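`C[CH:9]=[C:7]=O.C[Si](C)(C)CC[CH:3]=[O:1]`

Trust nothing here that the drawing cannot show. C9 carries a methyl group and a hydrogen and is doubly bonded to C7, which also carries a doubly bonded oxygen, as in `CC=C=O`. C3 carries a hydrogen and a two-carbon chain that ends at a silicon atom with three methyl groups, and it is doubly bonded to O1, as in `C[Si](C)(C)CCC=O`. Drawn as a whole, the step is `C[CH:9]=[C:7]=O.C[Si](C)(C)CC[CH:3]=[O:1]>>C[Si](C)(C)CC[C@@H:3]1[C@H:9](C)[C:7](=O)[O:1]1`. Two bonds form, C9-C3 and C7-O1. C9-C7 and C3-O1 each drop to a single bond. The drawn product holds a four-membered ring. The step drawn here, read from left to right, is a [2+2] cycloaddition of a ketene with a carbonyl compound to a beta-lactone.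

From the structures one would expect C7 between its two cumulated double bonds to be strongly electrophilic. The forecaster reasoned that O1 would be the nucleophilic site of the aldehyde. It reasoned that C9 would be the nucleophilic end of the ketene and that C3 would be its electrophilic partner. The forecaster expected C7-O1 to change before C9-C3. It pictured C9 then swinging onto C3 to close the ring. It concluded that the path would run in two stages through one saddle. It judged that the transition state would be central. It guessed a figure for the barrier from the lack of any catalyst to activate the aldehyde.

The drawing stops here and the calculation takes over. Unless something else is named, an energy here is an electronic energy at B3LYP-D3(BJ)/def2-SVP in the gas phase, and a barrier is counted from the complex of the two partners. Throughout, bond orders are Wiberg bond orders in the IAO basis.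

What separates C9 from C3, and C7 from O1, near the start of the stretch? 3% into the stretch of the path in which the bonds change, the electronic energy at B3LYP-D3(BJ)/def2-SVP in the gas phase stands at 15.1 kcal/mol above the complex of the two partners; C9-C3 is 2.62 Å long (bond order 0.05), C7-O1 is 2.23 Å long (0.08).

Where on this stretch does the transition state lie? The transition state comes at 31% of the stretch of the path in which the bonds change. The blind forecast that the transition state would be central does not hold: judged by how far the bond changes have come at the transition state, 36% on average (under 40% early, over 60% late), the transition state is early; the per cent of the stretch says where it lies on the way, which is another measure.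

How high is that saddle point, and can one level be trusted alone? In the calculation, a barrier of 27.8 kcal/mol in electronic energy above the complex of the two partners at ωB97M-V/def2-TZVP//B3LYP-D3(BJ)/def2-SVP in the gas phase stands beside a barrier of 25.5 kcal/mol in electronic energy above the complex of the two partners at B3LYP-D3(BJ)/def2-SVP in the gas phase. The blind forecast of 28.0 kcal/mol for the barrier in electronic energy above the complex of the two partners at B3LYP-D3(BJ)/def2-SVP in the gas phase was 2.5 kcal/mol too high.

Do C7-O1 and C9-C3 change together or one after the other? The blind forecast that C7-O1 would change before C9-C3 along the path stays open: the calculation does not settle it.

And the shape of the path? The forecast that the path would run in two stages does not hold: the path has a single stage.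

What do C9-C3 and C7-O1 measure at the far edge of the stretch? 100% into the stretch of the path in which the bonds change, the electronic energy at B3LYP-D3(BJ)/def2-SVP in the gas phase stands at 9.9 kcal/mol below the complex of the two partners; C9-C3 is 1.62 Å long (bond order 0.93), C7-O1 is 1.38 Å long (0.99). At 100% of that stretch the path is not yet at its end: the energy there lies 17.7 kcal/mol above the minimum at the product end of the path. The calculation gives a reaction energy in electronic energy between the minima at the two ends of the path at B3LYP-D3(BJ)/def2-SVP in the gas phase that comes to -27.6 kcal/mol.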